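`C[C:4](C)=[CH:8]Br.Fc1ccc([C:6](=[O:3])[O:10][OH:1])cc1>>C[C:4]1(C)[C@@H:8](Br)[O:1]1.Fc1ccc([C:6]([OH:3])=[O:10])cc1`

`C[C:4](C)=[CH:8]F.Fc1ccc([C:6](=[O:3])[O:10][OH:1])cc1>>C[C:4]1(C)[C@H:8](F)[O:1]1.Fc1ccc([C:6]([OH:3])=[O:10])cc1`

Each of the two reactions drawn here, read from left to right, is an epoxidation of an alkene by a peracid (the Prilezhaev reaction).

The bromo member and the fluoro member use the same oxidant, and their alkenes share one carbon skeleton. The oxidant is a perbenzoic acid with a fluorine on the ring, opposite the carbon that bears the peracid group. In that group C6 is joined to the carbonyl oxygen O3 and to the peroxide oxygen O10; O10 is bonded to the outer oxygen O1, and O1 carries the hydrogen H1. The alkene has its double bond between C4 and C8. C4 bears two methyl groups; C8 bears one hydrogen and one halogen.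

In both members three bonds form: C4-O1, C8-O1 and H1-O3. Two bonds break: O1-H1 and O1-O10. O1 leaves the oxidant and bridges C4 and C8, closing a three-membered ring of C4, C8 and O1, and C4-C8 drops to a single bond. On the oxidant's side, C6-O3 drops to a single bond and O10-C6 rises to a double bond.

The one group that changes is the halogen on C8: bromine in the bromo member, fluorine in the fluoro member. It sits directly on a reacting atom: C8 gains a bond to O1. The ring fluorine of the oxidant is common to both members and sits away from the reacting atoms.

The products are an epoxide carrying the halogen of its member and, in both members, a fluorobenzoic acid.

Both members' barriers are counted from the separated molecules; gaps of 1.0 kcal/mol or less are left uncalled; every barrier below is computed at B3LYP-D3(BJ)/def2-SVP in the gas phase; both kinds of energy rest on the geometries computed at B3LYP-D3(BJ)/def2-SVP, and the harmonic frequencies are computed there too; the zero-point-corrected energy is the electronic energy plus the zero-point energy of the harmonic vibrations.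

In electronic energy, the bromo member has a barrier of 11.6 kcal/mol and the fluoro member one of 9.2 kcal/mol, a gap of 2.4 kcal/mol with the fluoro member as the lower.

In the zero-point-corrected energy the calculation gives 11.3 kcal/mol for the bromo member and 8.9 kcal/mol for the fluoro member; the gap is 2.4 kcal/mol, and the lower barrier is the fluoro member's.

Between electronic energy and the zero-point-corrected energy the two barriers move by -0.3 kcal/mol (the bromo member) and -0.3 kcal/mol (the fluoro member); the gap, the fluoro member's barrier less the bromo member's, stays at -2.4 kcal/mol: no move, to the tenth.

Among 551 counted pairs that 404 reactions of the class form, a gap moves by 0.1 kcal/mol in the median where a barrier moves by 0.2 kcal/mol (sizes alone), and by 0.3 kcal/mol or less in eight pairs of ten; among the 390 pairs with a called gap in electronic energy the order is the same in the zero-point-corrected energy for 380, the other way round for none and too close to call for 10; the count holds this pair too.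

Should a further pair of this class come up, the gap in electronic energy stands for the gap in the zero-point-corrected energy, give or take 0.3 kcal/mol in eight cases of ten; a barrier by itself moves by 0.2 kcal/mol in the median, at least twice as far as a gap (0.1 kcal/mol); how true the harmonic treatment is lies outside these numbers.

Here the gap moves by 0.0 kcal/mol and so lies within the 0.3 kcal/mol that eight of ten keep; and the order stands: the lower barrier is the fluoro member's in electronic energy and in the zero-point-corrected energy.

How often such an estimate holds was counted on some computed cases of the class; for further cases it may hold less often.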